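In the labelled reaction `NC[NH:4][C:5](=O)[CH:1](N)O>>N[CH2:1]O.NC[N:4]=[C:5]=O`, C1 carries an amino group, a hydroxyl group and a hydrogen atom of its own, and its fourth bond goes to C5. C5 is a carbonyl carbon, joined to the carbonyl oxygen, to C1 and to N4. N4 bears H4 and an aminomethyl group, a methylene carbon with a terminal amino group. The reactant `NC[NH:4][C:5](=O)[CH:1](N)O` is an amide whose nitrogen is N4. A class means here the same pattern of bonds that form, break or change their order, between the same elements; its members are steps of two public data sets, computed anew. One molecule enters the step and two leave it. The C1-C5 bond breaks, which parts the chain between the carbonyl carbon and the carbon that bears the amino and hydroxyl groups. The N4-H4 bond breaks as well, and H4 passes to C1, where the C1-H4 bond forms. N4-C5 rises to a double bond. At the saddle point, C1, C5, N4 and H4 form a ring of four atoms. The amino and hydroxyl groups on C1, the carbonyl oxygen on C5 and the aminomethyl group on N4 keep their bonds through the step. No atom on either side of the reaction as drawn carries a formal charge. C1 and C5 are neighbours in the reactant and lie in different molecules in the products. The two products are `N[CH2:1]O`, in which C1 now bears two hydrogen atoms, one of them the former H4, and `NC[N:4]=[C:5]=O`, in which the new isocyanate group joins N4 and C5 by a double bond and C5 keeps its doubly bonded oxygen. Barriers from the minimum at the reactant end of the path, in electronic energy, in the gas phase, on geometries optimised at B3LYP-D3(BJ)/def2-SVP. This step's barrier reads 92.0 kcal/mol at M06-2X/def2-TZVP and 92.8 kcal/mol at ωB97M-V/def2-TZVP, a move by +0.8 kcal/mol. Among the 175 steps of its class computed alike the median move is -0.5 kcal/mol; between -2.0 kcal/mol and +0.7 kcal/mol lie eight of ten: this step lies over the upper end of that span. The class's median move, -0.5 kcal/mol, is small: what counts on a next step of this class computed alike is the allowance: the barrier at M06-2X/def2-TZVP with the median added came within 1.5 kcal/mol of the barrier at ωB97M-V/def2-TZVP in eight of ten or more of these steps. This step's own sum, 91.5 kcal/mol, misses its barrier at ωB97M-V/def2-TZVP by 1.3 kcal/mol: within the allowance; that allowance is the span's longer side: a step can lie beyond the nearer end of the span and within the allowance; with nothing added the two barriers lie 0.8 kcal/mol apart; this step is one of the 175 steps counted.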